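A: Start with the drawn structures. Both reactants, `[CH2:4]=[CH:2]/[C:5](=[CH:7]\[CH:8]=[CH:11]/[CH3:1])O[Si](C)(C)C` and `[CH2:4]=[CH:2]/[C:5](=[CH:7]\[CH:8]=[CH:11]/[CH3:1])c1ccc(O)cc1`, carry the same chain of three double bonds, running from the methylene end C4 through C2, C5, C7, C8 and C11 to the methyl carbon C1. The one difference is the group on C5: trimethylsiloxy in one member, 4-hydroxyphenyl in the other.

B: What moves?

A: H1 goes from the methyl carbon to the other end of the chain: `C[Si](C)(C)O/[C:5]([CH:2]=[CH2:4])=[CH:7]/[CH:8]=[CH:11]\[CH3:1]>>C[Si](C)(C)O[C:5](=[CH:2]/[CH3:4])/[CH:7]=[CH:8]\[CH:11]=[CH2:1]`. H1-C4 forms and H1-C1 breaks.

B: Does the group sit on a reacting atom?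

A: It sits on neither carbon that takes part in the hydrogen transfer. C5 is joined to C2, and C2 is joined to C4, so C5 stands two bonds from C4. Its own bonds do change as drawn: C5-C2 rises to a double bond and C7-C5 drops to a single bond, while elsewhere in the chain C7-C8 and C1-C11 rise to double bonds and C2-C4 and C8-C11 drop to single bonds.

B: What would one expect from that?

A: The forecaster reasoned that the carbon framework would become electron deficient as C1 and C4 share the hydrogen. It expected a lone-pair donor on C5 to lower the barrier. It thought the trimethylsiloxy group would be a strong oxygen donor. It judged that the 4-hydroxyphenyl group would be a weaker donor and would help less. The forecaster expected the trimethylsiloxy member to have the lower barrier, and it guessed a size for the gap.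

B: Now the energies.

A: What follows is electronic energy at ωB97M-V/def2-TZVP on geometries from B3LYP-D3(BJ)/def2-SVP in the gas phase wherever nothing else is named, with each barrier counted from the reactant at its lowest located minimum. The blind forecast that the trimethylsiloxy member would have the lower barrier does not hold: the barrier in electronic energy above the reactant at its lowest located minimum at ωB97M-V/def2-TZVP//B3LYP-D3(BJ)/def2-SVP in the gas phase for the trimethylsiloxy member, 30.8 kcal/mol, is higher than that for the 4-hydroxyphenyl member, 27.8 kcal/mol. As for the margin, the blind forecast of 2.0 kcal/mol for the gap by which the trimethylsiloxy member would lie below the other, both barriers taken in electronic energy above the reactant at its lowest located minimum at ωB97M-V/def2-TZVP//B3LYP-D3(BJ)/def2-SVP in the gas phase, came out 5.0 kcal/mol too large.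

B: And from one member to the other?

A: The barrier in electronic energy above the reactant at its lowest located minimum at ωB97M-V/def2-TZVP//B3LYP-D3(BJ)/def2-SVP in the gas phase of the trimethylsiloxy member lies 3.0 kcal/mol above that of the 4-hydroxyphenyl member.

B: Then the hydrogen at the saddle point. The group stands two bonds from C4 and four from C1. The bond to ask about next is H1-C4, then H1-C1.

A: Bond orders are Wiberg bond orders in the IAO basis, at B3LYP-D3(BJ)/def2-SVP. On the two distances to the hydrogen, H1-C4 at the transition state of the trimethylsiloxy member, 1.36 Å, and H1-C1, 1.38 Å, are about the same. H1-C1 and H1-C4 are about equally far along at the transition state of the trimethylsiloxy member.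

B: And the other member?

A: There, H1-C4 at the transition state of the 4-hydroxyphenyl member, 1.37 Å, and H1-C1, 1.37 Å, are about the same. H1-C1 and H1-C4 are about equally far along at the transition state of the 4-hydroxyphenyl member.

B: Across the pair?

A: The two members are about the same in the H1-C4 distance, the H1-C1 distance, the mean share of their change in bond order that the two forming and breaking bonds have made and the synchronicity, all at the transition state. On the position along the path, the transition state is central in both members.

B: Where does the step end?

A: The reaction energy in electronic energy between the separate, relaxed molecules of the two sides at ωB97M-V/def2-TZVP//B3LYP-D3(BJ)/def2-SVP in the gas phase for the 4-hydroxyphenyl member, 1.0 kcal/mol, and that for the trimethylsiloxy member, 1.7 kcal/mol, are about the same.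

B: And the barriers at the level of the geometries?

A: The barrier in electronic energy above the reactant at its lowest located minimum at B3LYP-D3(BJ)/def2-SVP in the gas phase for the 4-hydroxyphenyl member, 21.8 kcal/mol, is lower than that for the trimethylsiloxy member, 24.7 kcal/mol.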